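A carbon hops from a carbon to the neighbouring nitrogen: that, I gather, is what the forecaster thought on seeing `C=[C:5](C#N)[C:1](=C)[N:9]=[O:7]` next to `C=[C:5](C#N)[N+:9]([O-:7])=[C:1]=C`. Let me walk through it myself before I look at any number.

I start with what is drawn. C5 carries the cyano group and a methylene end. C1 carries its own methylene end and the nitroso nitrogen N9. N9 is joined to O7. In the product C5 sits on N9. C1-C5 breaks. C5-N9 forms. N9-O7 drops to a single bond, and O7 ends up with a formal negative charge, N9 with a formal positive one. C1 is now double-bonded on both sides, to its methylene carbon and to N9. Three atoms do the work: C1, C5, N9. O7 stands outside that triangle.

Now the forecast. The forecaster pictured C5 bridging C1 and N9 in a three-centre arrangement. It reasoned that both the old bond and the new bond would then be partial at the saddle point. The forecaster argued that a vinyl-type migrating carbon could use its pi system to steady the bridge, and it thought that this would make the shift easier than that of a saturated carbon. It reasoned that the cyano group would tolerate negative character on the migrating carbon. The nitroso nitrogen was thought to take up the new bond without paying much for rehybridising. Against this, the forecaster judged that the cumulated, charge-separated product would give up the conjugation of the starting diene, so it expected a price in the barrier. From the bridge it inferred a symmetric saddle point, and it expected the two partial bonds to be of equal length there. The position of the transition state on the path should be central, in the forecaster's view.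

Good. I commit to that picture and turn to the geometry. I take the new bond to begin with. The optimised saddle point has a C5-N9 distance of 1.67 Å at the transition state, against a C5-N9 distance of 1.48 Å at the product end of the path. On this distance, the blind forecast of 1.95 Å for C5-N9 at the transition state is 0.28 Å longer than the calculated value.

Next, the old bond. It starts from a C1-C5 distance of 1.48 Å at the reactant end of the path, and the calculation finds a C1-C5 distance of 1.83 Å at the transition state. The forecast of 1.95 Å for C1-C5 is 0.12 Å longer than the calculated value and counts as a hit.

Is this really one saddle point of the right kind? The structure carries a single imaginary frequency of 656i cm-1. In that motion C1-C5 makes up 67% of the stretching of the two forming and breaking bonds in the imaginary mode, and C5-N9 makes up 33% of the stretching of the two forming and breaking bonds in the imaginary mode.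

Lengths are one measure. I want bond orders as well. A word on definitions: the charges are IAO charges and the bond orders are of Wiberg's kind, in the IAO basis. The triangle shows a bond order of 0.58 for C5-N9 at the transition state and a bond order of 0.45 for C1-C5. The third edge of the triangle has a bond order of 1.34 for C1-N9. Outside the ring, the computed structure has a bond order of 1.43 for N9-O7.

How far along is each bond? For the forming one, C5-N9 has made 63% of its change in bond order. For the breaking one, C1-C5 has made 57% of its change in bond order. I also note that on average the two forming and breaking bonds stand at 60% of their change in bond order, with a synchronicity of 0.95 at the transition state. Further, along the path the bonds change in one stage. As to where the saddle point lies, the blind forecast that the transition state would be central holds: this is a central transition state.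

A look at the charges, atom by atom, reactant against saddle point. N9 goes from a charge of 0.07 e on N9 at the reactant end of the path to a charge of 0.19 e on N9 at the transition state. C5 goes from a charge of -0.05 e on C5 at the reactant end of the path to a charge of 0.04 e on C5 at the transition state. By these charges, the forecaster's idea of negative character on the migrating carbon does not hold. C1 goes from a charge of 0.07 e on C1 at the reactant end of the path to a charge of 0.12 e on C1 at the transition state.

Only the energies are left. The convention comes before them: barriers are counted from the minimum at the reactant end of the path; unless something else is named they are given in electronic energy, in the gas phase, at B3LYP-D3(BJ)/def2-SVP. For the two ends of the path I find a 26.2 kcal/mol reaction energy in electronic energy between the minima at the two ends of the path at B3LYP-D3(BJ)/def2-SVP in the gas phase. The climb to the bridged structure comes out as a barrier of 67.5 kcal/mol in electronic energy above the minimum at the reactant end of the path at B3LYP-D3(BJ)/def2-SVP in the gas phase. Regarding that height, the blind forecast of 38.0 kcal/mol for the barrier in electronic energy above the minimum at the reactant end of the path at B3LYP-D3(BJ)/def2-SVP in the gas phase lies 29.5 kcal/mol under the calculated value.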